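`CS/[CH:5]=[CH:4]/[CH:1]=[CH2:6].CCOC(=O)C[CH:8]=[O:2]`

I begin with the ring of the reacting atoms at the saddle point: it has six atoms, namely C5, C4, C1, C6, O2 and C8. I need the drawing in front of me. The step as drawn is `CS/[CH:5]=[CH:4]/[CH:1]=[CH2:6].CCOC(=O)C[CH:8]=[O:2]>>CCOC(=O)C[C@@H:8]1[C@H:5](SC)[CH:4]=[CH:1][CH2:6][O:2]1`.

The step drawn here, read from left to right, is a hetero-Diels-Alder reaction of a diene with a heterodienophile.

I read the left side. C5 and C4 share a double bond. C1 and C6 share another. A single bond joins C4 and C1. C5 carries the methylthio group. The second molecule is an aldehyde, with its double bond between C8 and O2. C8 also carries a methylene that leads to the ester group.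

Now I settle the bonds. C5-C8 forms. C6-O2 forms. That makes two new bonds, and they close the ring of the product. C4-C1 rises to a double bond. C5-C4 drops to a single bond. C1-C6 drops to a single bond. C8-O2 drops to a single bond. The shape at the saddle point is endo.

Where does the structure come from? The saddle point and the minima on both sides were optimised at B3LYP-D3(BJ)/def2-SVP. Every other level here is a single point on those geometries. I have two open questions. How high is the barrier at each level? How far does each level stand from the geometry's own?

I fix my terms before any energy: the setting, unless another is named: electronic energy, B3LYP-D3(BJ)/def2-SVP, the gas phase, with a barrier measured from the separated molecules.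

I take the geometry's own level now. The calculation gives a barrier that comes to 16.3 kcal/mol above the separated molecules, in electronic energy at B3LYP-D3(BJ)/def2-SVP in the gas phase. For the step as a whole, I write down a -29.4 kcal/mol reaction energy between the separate, relaxed molecules of the two sides, in electronic energy at B3LYP-D3(BJ)/def2-SVP in the gas phase.

I go on by name. The next level keeps the same basis set. Here I find a barrier that comes to 29.0 kcal/mol above the separated molecules, in electronic energy at B3LYP/def2-SVP//B3LYP-D3(BJ)/def2-SVP in the gas phase. The two sides of the step stand apart by a -19.4 kcal/mol reaction energy between the separate, relaxed molecules of the two sides, in electronic energy at B3LYP/def2-SVP//B3LYP-D3(BJ)/def2-SVP in the gas phase. I note the shift. With B3LYP-D3(BJ)/def2-SVP as the reference, B3LYP/def2-SVP//B3LYP-D3(BJ)/def2-SVP gives a barrier, counted from the separated molecules, that is 12.7 kcal/mol higher, in electronic energy in the gas phase.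

Now I change the name and keep the basis set. The saddle point comes out with a barrier that comes to 14.6 kcal/mol above the separated molecules, in electronic energy at PBE0-D3(BJ)/def2-SVP//B3LYP-D3(BJ)/def2-SVP in the gas phase. The step itself has a -37.4 kcal/mol reaction energy between the separate, relaxed molecules of the two sides, in electronic energy at PBE0-D3(BJ)/def2-SVP//B3LYP-D3(BJ)/def2-SVP in the gas phase. I note this shift too. With B3LYP-D3(BJ)/def2-SVP as the reference, PBE0-D3(BJ)/def2-SVP//B3LYP-D3(BJ)/def2-SVP gives a barrier, counted from the separated molecules, that is 1.7 kcal/mol lower, in electronic energy in the gas phase.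

One name remains, and its basis set is a different one. I read off a barrier that comes to 23.7 kcal/mol above the separated molecules, in electronic energy at ωB97X-D/6-311+G(d,p)//B3LYP-D3(BJ)/def2-SVP in the gas phase. The step carries a -28.6 kcal/mol reaction energy between the separate, relaxed molecules of the two sides, in electronic energy at ωB97X-D/6-311+G(d,p)//B3LYP-D3(BJ)/def2-SVP in the gas phase. That leaves one shift to write down. With B3LYP-D3(BJ)/def2-SVP as the reference, ωB97X-D/6-311+G(d,p)//B3LYP-D3(BJ)/def2-SVP gives a barrier, counted from the separated molecules, that is 7.4 kcal/mol higher, in electronic energy in the gas phase.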